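I start at the reactant end, with every bond still as drawn. The molecule is `C=[C:7]1N[CH:8]1[CH:4]=[C:1]=[NH:3]`. I read it atom by atom. C7 sits in a three-membered ring with a nitrogen and C8. C7 also carries a methylene group outside that ring, through a double bond. C8 holds a side chain. That chain runs from C4 to C1 to N3, with two double bonds in a row, and N3 ends it with a hydrogen.

Now the product, `[H]/[N:3]=[C:1]1\[CH:4]=[CH:8]N[C:7]1=C`. Here I count a five-membered ring. It runs C1, C4, C8, the ring nitrogen, C7, and back to C1. The methylene group is still on C7. N3 is still on C1, outside the ring, still drawn with a double bond.

What must happen to get from one to the other? I compare the drawings bond by bond. C7-C1 forms. C7-C8 breaks. So C7 leaves C8 and ends up on C1, while the nitrogen stays bonded to both C7 and C8. The small ring opens and the five-membered one closes in the same step. C8-C4 rises to a double bond. C1-C4 drops to a single bond. Four of the labelled atoms, C7, C8, C4 and C1, make up the ring at the transition state. N3 stays outside it.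

That leaves me with questions. How high is the barrier? Where on the path does the transition state lie? How do C7-C1 and C7-C8 stand against each other there? Does the path run in one go, or does it pause somewhere?

I fix my conventions. For the energies, what follows is electronic energy at B3LYP-D3(BJ)/def2-SVP in the gas phase wherever nothing else is named, with each barrier counted from the minimum at the reactant end of the path. For the bonds, the bond orders are of Wiberg's kind, in the IAO basis.

I walk the path now. I watch two things in the molecule: the gap between C7 and C1, and the ring bond from C7 to C8. Near the start of the stretch I take my opening reading: 6% into the stretch of the path in which the bonds change, the electronic energy at B3LYP-D3(BJ)/def2-SVP in the gas phase stands at 25.2 kcal/mol above the minimum at the reactant end of the path; C7-C1 is 2.32 Å long (bond order 0.06), C7-C8 is 1.55 Å long (0.90).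

Next I want the top. Where is it? The calculation finds that the transition state lies at 40% of the stretch of the path in which the bonds change. In terms of progress, judged by how far the bond changes have come, the transition state is early. And the two bonds at C7, how do they compare at that place? There, C7-C8 and C7-C1 are about equally far along at the transition state.

I keep my eyes on the same two distances and move on. Where does each bond pass the midpoint of its change? For the new bond, C7-C1 reaches half of its change at 48% of the stretch of the path in which the bonds change. For the old ring bond, C7-C8 reaches half of its change at 44% of that stretch.

One more stop, on the product side of the top, same two bonds: 52% into the stretch of the path in which the bonds change, the electronic energy at B3LYP-D3(BJ)/def2-SVP in the gas phase stands at 42.9 kcal/mol above the minimum at the reactant end of the path; C7-C1 is 1.99 Å long (bond order 0.55), C7-C8 is 1.82 Å long (0.37).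

Does anything interrupt the way to the product? As computed, the path has a single stage.

Now the height. The path's own top gives a barrier of 47.9 kcal/mol in electronic energy above the minimum at the reactant end of the path at B3LYP-D3(BJ)/def2-SVP in the gas phase. On the same geometries, the second method yields a barrier of 50.7 kcal/mol in electronic energy above the minimum at the reactant end of the path at ωB97M-V/def2-TZVP//B3LYP-D3(BJ)/def2-SVP in the gas phase.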